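In `C[C:1]1(C)[CH2:7][O:6][C@@H:4]1N>>C[C:1](C)=[CH:4]N.[O:6]=[CH2:7]` the labels name the bonds to be made and broken.

In this step a carbon-carbon bond breaks, a carbon-oxygen bond breaks, a carbon-carbon single bond becomes a double bond and a carbon-oxygen single bond becomes a double bond; the steps of its class, steps that start from one molecule, taken from two public data sets and computed anew, all share this pattern of bonds between the same elements.

The sorting looks at the changing bonds and at which of them share an atom, at nothing beyond in the molecule; the members hold up to 9 non-hydrogen atoms.

The reactant is an oxetane, its ring running from C1 through C7, O6 and C4 back to C1. C1 is a quaternary carbon: it bears two methyl groups and stands between C7 and C4. C7 is a methylene carbon bonded to O6. C4 is the one stereocentre as drawn, and beside its bonds to O6 and C1 it bears a hydrogen and an amino group. Two ring bonds break, C1-C7 and C4-O6, and these two share no atom. The other two ring bonds also share no atom: C1-C4 rises to a double bond, and C7-O6 rises to a double bond. No bond forms between atoms that were apart in the reactant. At the saddle point the reacting atoms form a ring of four atoms. The product side holds two molecules. C1-C4 is the new double bond of an enamine, with the two methyl groups on C1 and the hydrogen and the amino group on C4, which is no longer a stereocentre. C7-O6 is the new double bond of formaldehyde, with two hydrogens on C7 and nothing further on O6.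

In this class one molecule passes through the saddle point; level, geometries and harmonic frequencies: B3LYP-D3(BJ)/def2-SVP; an ideal gas, 298.15 K, 1 atm; barriers count from the minimum at the reactant end of the path.

Zero-point energy, thermal enthalpy and entropy all change on the way up; the first two changes, and minus the temperature times the third, make the electronic barrier a free energy of activation.

In free energy the barrier of this step reads 41.6 kcal/mol, in electronic energy 45.0 kcal/mol: they differ by the correction, -3.4 kcal/mol.

The entropy term alone comes to -0.6 kcal/mol: a single molecule keeps its translation and nearly all its rotation on the way to the saddle point.

-3.5 kcal/mol is the median correction over 90 of the class's steps, and -4.6 kcal/mol to -2.7 kcal/mol holds four in five of them; the step told here lies inside that range.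

An estimate for a further step of the class: its electronic barrier with 3.5 kcal/mol taken off, give or take 1.1 kcal/mol; at least four counted steps in five bear that out.

Here: 41.5 kcal/mol with the median correction, 41.6 kcal/mol by the calculation: 0.1 kcal/mol apart, inside the margin.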